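The bonds to be made and those to be reduced in order carry their atom labels in `COC(=O)C[C:8]#[N+:7][S-:6].C=CC[CH:3]=[CH2:4]>>C=CC[C@@H:3]1[C:8](CC(=O)OC)=[N:7][S:6][CH2:4]1`. As drawn, from left to right, this step is a 1,3-dipolar cycloaddition of a nitrile sulfide to an alkene. Two bonds form, C8-C3 and S6-C4. No bond breaks outright: C8-N7 drops from a triple to a double bond, and C3-C4 drops to a single bond. The nitrile sulfide `COC(=O)C[C:8]#[N+:7][S-:6]` has a reacting unit of three atoms, C8, N7 and S6, with a triple bond between C8 and N7, a single bond between N7 and S6, a formal positive charge on N7 and a formal negative charge on S6. C8 bears a methylene group, and that methylene group carries a methyl ester, so one carbon separates C8 from the carbonyl carbon. S6 has no substituent. The alkene partner `C=CC[CH:3]=[CH2:4]` is an unbranched chain of five carbons with a double bond at each end and one methylene group between the two double bonds. As drawn, the double bond that reacts is C3-C4. C4 is a terminal methylene carbon; C3 bears one hydrogen and the central methylene group, which carries the second vinyl group. That vinyl group has no label and stands unchanged in the product `C=CC[C@H:3]1[CH2:4][S:6][N:7]=[C:8]1CC(=O)OC`. The new ring has five members, C3, C8, N7, S6 and C4, and no formal charge remains. S6 is bonded to N7 and C4, and N7 is doubly bonded to C8. C8 holds the ester-bearing methylene group outside the ring. C3 holds its hydrogen and the allyl side chain and is a stereocentre, drawn as one configuration, and C4 is a ring methylene group. Both barriers count from the separated molecules, at B3LYP-D3(BJ)/def2-SVP in the gas phase, with geometries and harmonic frequencies of that level; in this class two molecules meet at the saddle point. Added here is the change in zero-point energy, the energy that a molecule's vibrations keep even at absolute zero. This reaction's barrier: 2.8 kcal/mol in electronic energy, 3.8 kcal/mol with zero-point energy; the correction is +1.0 kcal/mol. In the 491 reactions counted for this class the median correction is +1.0 kcal/mol, four in five from +0.7 kcal/mol to +1.3 kcal/mol. For a further reaction of the class: its electronic barrier plus 1.0 kcal/mol, margin 0.3 kcal/mol: enough in at least four of five counted reactions. Here: 3.8 kcal/mol by the sum, 3.8 kcal/mol by the calculation: 0.0 kcal/mol apart, inside the margin.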